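`O/[CH:7]=[CH:9]/O.C=[C:1](C)[CH:2]=O`

Let us start on the board with what is drawn. On one side we have a two-carbon unit, C7 and C9, joined by a double bond, and each of these carbons carries one hydroxyl group. On the other side C2 is an aldehyde carbon, and its neighbour C1 carries a methyl group and a methylene end joined to it by a double bond. The single bond C1-C2 therefore links an alkene carbon to an aldehyde carbon. Written out, the reaction is `O/[CH:7]=[CH:9]/O.C=[C:1](C)[CH:2]=O>>C=[C:1](C)[C@@H:7](O)[C@H:9](O)[CH:2]=O`.

Reading across the arrow, we see C7 and C9 spliced between the old neighbours C1 and C2. The new bond C1-C7 forms, the new bond C2-C9 forms, C1-C2 breaks, and C9-C7 drops to a single bond. The methyl group and the methylene end stay on C1 across the arrow. The aldehyde group stays on C2, and each hydroxyl group stays on its own carbon. At the transition state the reacting atoms form a ring of four atoms: C1, C2, C9 and C7.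

What should we make of that from the structures alone? The forecaster reasoned that a flat exchange among four centers would be enormously costly. It concluded that the route should be polar and staged. The forecaster judged C9 to be the natural nucleophile and C2 the natural electrophile. The addition of C9 to C2 should come at the start. C1 with its methyl group should then migrate from C2 to C7 as a distinct later stage. The forecaster thought that the breaking of C1-C2 and the making of C1-C7 would be one motion. The barrier was thought to belong to the addition stage. The forecaster expected a transition state roughly midway along the path.

Now we turn to the calculation, and we fix our terms on the board: the level is B3LYP-D3(BJ)/def2-SVP in the gas phase and the energies are given in electronic energy, unless something else is named; a barrier is counted from the complex of the two partners. For the bonds, the bond orders are of Wiberg's kind, in the IAO basis.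

Where do the atoms stand at the start of the stretch? We write the three carbon-carbon contacts in a column. 1% into the stretch of the path in which the bonds change, the electronic energy at B3LYP-D3(BJ)/def2-SVP in the gas phase stands at 15.5 kcal/mol above the complex of the two partners; C1-C7 is 2.67 Å long (bond order 0.02), C2-C9 is 2.29 Å long (0.13), C1-C2 is 1.49 Å long (1.01).

Next we go looking for the top of the climb. The transition state comes at 57% of the stretch of the path in which the bonds change. As to its place, the blind forecast that the transition state would be central holds: judged by how far the bond changes have come, the transition state is central.

How high is that saddle? The calculation assigns it a barrier in electronic energy above the complex of the two partners at B3LYP-D3(BJ)/def2-SVP in the gas phase that comes to 52.6 kcal/mol. Beside it we set a barrier in electronic energy above the complex of the two partners at ωB97M-V/def2-TZVP//B3LYP-D3(BJ)/def2-SVP in the gas phase that comes to 51.6 kcal/mol. The blind forecast of 40.0 kcal/mol for the barrier in electronic energy above the complex of the two partners at B3LYP-D3(BJ)/def2-SVP in the gas phase was 12.6 kcal/mol too low.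

At the saddle itself we look at the new bond C2-C9 and set it beside the other two contacts: C2-C9 is further along than C1-C7 at the transition state, and C2-C9 is further along than C1-C2 at the transition state.

What does each bond do along the whole stretch? Along the path C2-C9 changes before C1-C7, and along the path C2-C9 changes before C1-C2. Each bond has its own mark on the stretch: C2-C9 reaches half of its change at 29% of the stretch of the path in which the bonds change, C1-C7 reaches half of its change at 62% of that stretch, and C1-C2 reaches half of its change at 65% of that stretch.

On the timing of C1-C2 and C1-C7, the blind forecast that the two bonds would change together along the path is left without a verdict here. The forecast that the path would run in two stages does not hold: the path runs in one stage.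

Now we walk past the saddle and write the same column of contacts again. 75% into the stretch of the path in which the bonds change, the electronic energy at B3LYP-D3(BJ)/def2-SVP in the gas phase stands at 40.2 kcal/mol above the complex of the two partners; C1-C7 is 1.82 Å long (bond order 0.72), C2-C9 is 1.55 Å long (0.91), C1-C2 is 1.93 Å long (0.32).

The point at 75% of that stretch is not the path's end: its energy stands 57.4 kcal/mol above the minimum at the product end of the path. The step has a reaction energy in electronic energy between the minima at the two ends of the path at B3LYP-D3(BJ)/def2-SVP in the gas phase that comes to -17.2 kcal/mol.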